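At the reactant end of the path stands `N[C:9](=[C:3](O)O)/[CH:8]=[CH:6]/N`, an open chain of four carbon atoms. C3 bears two hydroxyl groups and is drawn with a double bond to C9. C9 bears an amino group and is joined by a single bond to C8. C8 is drawn with a double bond to C6, and C6 bears the other amino group. C3 and C6 are the two ends of the chain, and in this structure they are not bonded.

The product is `N[C:9]1=[CH:8][C@@H:6](N)[C:3]1(O)O`. What has to happen is read off the two drawings. C3-C6 forms, so a ring of four carbon atoms closes. C3-C9 drops to a single bond. C9-C8 rises to a double bond. C8-C6 drops to a single bond. Four bonds change, and the four reacting atoms are the ring atoms of the transition state as well. C6 ends with four different neighbours and becomes a stereocentre.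

Three things are open. How many stages does the path have? Where in the course of the bond changes does the transition state lie? How high is the barrier?

On the number of stages, the calculation finds that the path runs in one stage.

To follow a bond along the path, a measure of it is needed beside its length: bond orders are Wiberg bond orders in the IAO basis. The energies need a convention too: unless something else is named, an energy here is an electronic energy at B3LYP-D3(BJ)/def2-SVP in the gas phase, and a barrier is counted from the minimum at the reactant end of the path.

The thing to look at near the start of the stretch is the gap between the two chain ends, C3 and C6. By the calculation, 1% into the stretch of the path in which the bonds change, the electronic energy at B3LYP-D3(BJ)/def2-SVP in the gas phase stands at 27.5 kcal/mol above the minimum at the reactant end of the path; C3-C6 is 2.53 Å long (bond order 0.11).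

Next the same pair of atoms is looked at where the energy profile has its top. What is the distance there, and what bond order goes with it? The calculation gives the following for that place: 42% into that stretch the energy stands at 40.0 kcal/mol; C3-C6 is 2.17 Å long (bond order 0.42).

Where does the transition state lie? According to the calculation, the transition state lies at 42% of the stretch of the path in which the bonds change, and judged by how far the bond changes have come, the transition state is central.

At which place does the closing bond pass the midpoint of its own change? The calculation finds that C3-C6 reaches half of its change at 47% of the stretch of the path in which the bonds change.

That leaves the height of the barrier. For the ring closure the calculation gives a barrier in electronic energy above the minimum at the reactant end of the path at B3LYP-D3(BJ)/def2-SVP in the gas phase that comes to 40.0 kcal/mol. On the same geometries, the second method gives a barrier in electronic energy above the minimum at the reactant end of the path at ωB97M-V/def2-TZVP//B3LYP-D3(BJ)/def2-SVP in the gas phase that comes to 38.1 kcal/mol.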